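Which bonds have to be made, and which broken, in `C[C:8](=[O:1])[C:2](C1OCCO1)=[C:9]=[O:3].CO[C:7]#[CH:10]>>CO[c:7]1[o:1][c:8](C)[c:2](C2OCCO2)[c:9](=[O:3])[cH:10]1`? As drawn, from left to right, this step is a [4+2] cycloaddition of an alpha-oxoketene with an alkyne to a 4H-pyran-4-one. You make two bonds, O1-C7 and C9-C10, each joining the two molecules of the left side. What do you break? No pair of atoms comes apart; the drawing rewrites multiple bonds instead.

Now look at the left side. In the alpha-oxoketene `C[C:8](=[O:1])[C:2](C1OCCO1)=[C:9]=[O:3]`, C8 is double-bonded to O1 and carries a methyl group. C8 is joined by a single bond to C2, and C2 carries a five-membered ring with two oxygens, attached through the carbon between those oxygens. C2 is double-bonded to C9, and C9 is double-bonded to O3. The alkyne `CO[C:7]#[CH:10]` has a triple bond C7-C10, with a methoxy group on C7 and a hydrogen on C10.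

What does the right side hold? One molecule, the product `CO[c:7]1[o:1][c:8](C)[c:2](C2OCCO2)[c:9](=[O:3])[cH:10]1`, a six-membered ring that runs O1, C7, C10, C9, C2, C8 and back to O1. Drawn with localised bonds, O1-C8 drops to a single bond, C2-C9 drops to a single bond, and C8-C2 rises to a double bond. C7-C10 is drawn here as a double bond. And what sits at the new bonds? At O1-C7, the carbon C7 bears two oxygens, O1 and the methoxy oxygen. At C9-C10, C9 is a carbonyl carbon and C10 is a ring carbon bearing a hydrogen.

Reaction energies are differences between the separate, relaxed molecules of the two sides; the comparison is of electronic energies in the gas phase; the geometries come from B3LYP-D3(BJ)/def2-SVP and stay the same at both levels. For this step the calculation gives a reaction energy of -70.7 kcal/mol at B3LYP/def2-SVP and of -76.6 kcal/mol at B3LYP-D3(BJ)/def2-SVP: a shift of -5.9 kcal/mol. Over 277 counted steps of this class, the same change of level shifts the reaction energy by -6.0 kcal/mol in the median, by -7.2 kcal/mol to -4.8 kcal/mol in eight of ten; this step, one of those counted, lies inside that span. For a further step of this class, the reaction energy at B3LYP-D3(BJ)/def2-SVP is estimated as the one at B3LYP/def2-SVP less 6.0 kcal/mol, usually to within 1.2 kcal/mol, as far as that span reaches from the median; such a margin covers the move from one level to the other and says nothing of the error left at the second. This step by the rule: -70.7 kcal/mol less 6.0 kcal/mol comes to -76.7 kcal/mol; at B3LYP-D3(BJ)/def2-SVP the calculation gives -76.6 kcal/mol, a gap of 0.1 kcal/mol, inside the margin.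

How often such an estimate holds was counted on some computed cases of the class; for further cases it may hold less often.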